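`C1CC1[N+:1](=[CH2:9])[O-:6].C[C:2]#[C:7]c1cccc(Cl)c1`

Five atoms make up the ring in which the bonds of this step change: C9, N1 and O6 from one reactant, C2 and C7 from the other. The reaction as drawn is `C1CC1[N+:1](=[CH2:9])[O-:6].C[C:2]#[C:7]c1cccc(Cl)c1>>C[C:2]1=[C:7](c2cccc(Cl)c2)[CH2:9][N:1](C2CC2)[O:6]1`. As drawn, from left to right, this step is a 1,3-dipolar cycloaddition of a nitrone to an alkyne.

One reactant, `[CH2:9]=[N+:1]([O-:6])C1CC1`, has N1 at its centre. This nitrogen carries the cyclopropyl group and a formal positive charge, is double-bonded to the methylene carbon C9 and is singly bonded to O6, which bears a formal negative charge. The other reactant, `C[C:2]#[C:7]c1cccc(Cl)c1`, has C2 and C7 as the two carbons of its triple bond: C2 carries a methyl group, and C7 carries a phenyl ring with chlorine in the meta position.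

Two bonds form, C9-C7 and O6-C2. The drawn product contains a ring of five atoms, in which O6 is bonded to N1 and to C2, and C9 is bonded to N1 and to C7. In that product C9-N1 drops to a single bond, and C7-C2, drawn triple in the reactant, is drawn double. The methyl group stays on C2, the aryl ring on C7 and the cyclopropyl group on N1. The product carries no formal charges.

The drawn structures leave the energies open, and with them the position of the transition state. Throughout, the bond orders are of Wiberg's kind, in the IAO basis. Unless something else is named, an energy here is an electronic energy at B3LYP-D3(BJ)/def2-SVP in the gas phase and a barrier is counted from the complex of the two partners.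

Consider C9-C7 and O6-C2, the two bonds that form. The point at 2% of the stretch of the path in which the bonds change has an electronic energy at B3LYP-D3(BJ)/def2-SVP in the gas phase of 10.6 kcal/mol above the complex of the two partners, with 2.70 Å for C9-C7 (bond order 0.05), 2.48 Å for O6-C2 (0.06).

Where does the transition state lie? The transition state lies at 42% of the stretch of the path in which the bonds change.

How high does it stand? The saddle point carries a barrier of 19.1 kcal/mol in electronic energy above the complex of the two partners at B3LYP-D3(BJ)/def2-SVP in the gas phase. Beside it stands a barrier of 20.6 kcal/mol in electronic energy above the complex of the two partners at ωB97M-V/def2-TZVP//B3LYP-D3(BJ)/def2-SVP in the gas phase.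

How far have the bond changes come at this saddle point? Judged by how far the bond changes have come at the transition state, 32% on average (under 40% early, over 60% late), the transition state is early; the per cent of the stretch says where it lies on the way, which is another measure. Along the path the bonds change in one stage.

C9-C7 and O6-C2 are the bonds to read again beyond the saddle point. The point at 51% of the stretch of the path in which the bonds change has an electronic energy at B3LYP-D3(BJ)/def2-SVP in the gas phase of 17.9 kcal/mol above the complex of the two partners, with 2.07 Å for C9-C7 (bond order 0.47), 1.99 Å for O6-C2 (0.44).

From the point at 51% of that stretch the energy has 54.9 kcal/mol yet to fall to the minimum at the product end of the path. The calculation gives a reaction energy that comes to -37.0 kcal/mol in electronic energy between the minima at the two ends of the path at B3LYP-D3(BJ)/def2-SVP in the gas phase.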